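`c1cc([C@@H:1]2[CH:2]=[CH:5][CH2:8][N:9]=[N:4]2)co1>>c1cc(/[CH:1]=[CH:2]\[CH:5]=[CH2:8])co1.[N:4]#[N:9]`

`Clc1ccc([C@@H:1]2[CH:2]=[CH:5][CH2:8][N:9]=[N:4]2)cc1>>Clc1ccc(/[CH:1]=[CH:2]\[CH:5]=[CH2:8])cc1.[N:9]#[N:4]`

Taken from left to right as drawn, each of the two reactions is a retro-Diels-Alder loss of dinitrogen from a 3,6-dihydropyridazine to a diene.

The 3-furyl member and the 4-chlorophenyl member share one core. On the left-hand side each is a single molecule, a six-membered ring with two neighbouring nitrogen atoms in it. On the right-hand side each is two molecules, an open-chain diene and dinitrogen. Going round the ring, the atoms run C1, C2, C5, C8, N9, N4 and back to C1. C1-N4 and C8-N9 are lost, and this is what takes the two nitrogen atoms out of the ring. C1-C2 and C5-C8 each rise to a double bond, C2-C5 drops to a single bond, and N9-N4 rises to the triple bond of dinitrogen.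

The one group that changes is the one on C1: a 3-furyl ring in one member, a 4-chlorophenyl ring in the other. On the left-hand side it sits on a ring carbon bonded to N4. On the right-hand side it sits on the same carbon, now the end of the diene. C2 stands next to that carbon, and C5 and C8 lie beyond C2. In the 3-furyl group, one ring carbon separates the oxygen from the carbon bonded to C1. In the 4-chlorophenyl group, the chlorine stands para to the bond to C1.

The reaction energies compared are electronic ones, from the single level B3LYP-D3(BJ)/def2-SVP; lower means more negative or less positive, and a lower member is named only where the two differ by more than 1.0 kcal/mol; either member's reaction energy is a difference between the separate, relaxed molecules of the two sides: right-hand side less left-hand side; the four numbers rest on the structures optimised in the gas phase.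

The 3-furyl member has a reaction energy of -36.5 kcal/mol in the gas phase, the 4-chlorophenyl member one of -35.0 kcal/mol; the 3-furyl member's reaction energy is the lower of the two, by 1.5 kcal/mol.

The 3-furyl member's reaction energy in a conductor-like polarizable continuum model of toluene amounts to -35.1 kcal/mol, the 4-chlorophenyl member's to -33.5 kcal/mol: a difference of 1.6 kcal/mol, and the 3-furyl member lies lower.

The difference, the 4-chlorophenyl member's reaction energy less the 3-furyl member's, is itself a reaction energy: that of a formal exchange, the 4-chlorophenyl member's reaction run forwards and the 3-furyl member's run backwards.

The step from the gas phase to the conductor-like model of toluene changes the reaction energy of the 3-furyl member by +1.4 kcal/mol and that of the 4-chlorophenyl member by +1.5 kcal/mol; with its sign, the difference is +1.5 kcal/mol before and +1.6 kcal/mol after the change, 0.1 kcal/mol apart.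

For 315 counted pairs from 253 reactions of the class, by size, reaction energies shift by 1.7 kcal/mol in the median and differences change by 0.2 kcal/mol; eight in ten differences change by no more than 0.4 kcal/mol; of 240 pairs with a lower member in the gas phase, that member is still the lower in the conductor-like model of toluene in 233, the other one in none, and the call is too close in 7; this pair is one of the pairs counted for the class.

If a further pair from the class is to be judged, take the difference in the conductor-like model of toluene to be its value in the gas phase: within 0.4 kcal/mol of that value eight times out of ten; the lower member stays the lower in 233 of 240 pairs that can be ranked; single reaction energies are shifted at least twice as much, 1.7 kcal/mol against 0.2 kcal/mol in the median; whether the continuum model is right in itself, these counts do not say.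

For this pair the rule is off by 0.1 kcal/mol, a miss within the 0.4 kcal/mol that covers eight pairs in ten; the ranking is the same both times: the 3-furyl member lies lower in the gas phase and in the conductor-like model of toluene.

How often such an estimate holds was counted on some computed cases of the class; for further cases it may hold less often.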